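Problem as set: for `C/[C:5](N)=[C:2](/C)[CH2:3][N:7](N)[CH3:6]>>C[CH:5](N)[C:2](C)=[CH2:3].N[N:7]=[CH2:6]`, how high is the barrier above the reactant, and which of C3-N7 and C5-H6 is further along at the transition state? The convention for the answer comes next.

The RGD1 data set reports no path followed from this saddle point at a DFT level; it assigned the saddle point to this reaction with a trained classifier. The saddle point and the energies are the set's: electronic energies at B3LYP-D3/TZVP in the gas phase, each side as the set optimised it, each molecule on its own. Ours, at B3LYP-D3(BJ)/def2-SVP on the set's geometries, are the bond orders (Wiberg, IAO basis) and the IAO charges.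

Solution. Read the structures. In the reactant `C/[C:5](N)=[C:2](/C)[CH2:3][N:7]([CH3:6])N`, H6 sits on the methyl carbon C6, which is bonded to N7. N7 is bonded to the methylene carbon C3, C3 to C2, and C2 is doubly bonded to C5, the carbon that bears the amino group. In the products the former H6 sits on C5. So C5-H6 forms, C6-H6 breaks and C3-N7 breaks. C6-N7 rises to a double bond, C3-C2 rises to a double bond, and C5-C2 drops to a single bond. The products are `[CH2:3]=[C:2](C)[CH:5](C)N` and `[CH2:6]=[N:7]N`. The reacting atoms H6, C6, N7, C3, C2 and C5 form a ring of six atoms at the transition state.

What would one expect for the height? The forecaster reasoned that the amino group on N7 should help the new double bond and weaken the bond from C6 to H6. It reasoned that giving up the enamine and the tetrasubstituted alkene should push the barrier up again. The forecaster thought the functional would give rather low barriers. For the geometry, the forecaster expected a strongly stretched bond between C3 and N7. It expected H6 to lie roughly between its two carbons, somewhat nearer to C5.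

Now the height. The calculation gives a barrier above the reactant that comes to 49.0 kcal/mol. On that figure: the blind forecast of 42.0 kcal/mol for the barrier was 7.0 kcal/mol too low. The two sides differ by a reaction energy that comes to 13.1 kcal/mol. The way back has a 35.9 kcal/mol reverse barrier above the separate products.

Next the geometry of the six-atom ring. The optimised saddle point has C5-H6 at 1.54 Å and C6-H6 at 1.26 Å and C3-N7 at 2.44 Å at the transition state. H6 lies nearer to C6, so the guess that it would be somewhat nearer to C5 did not hold. The forecast of 1.38 Å for C5-H6 was 0.16 Å too short. For the carbon-nitrogen distance, the forecast of 2.10 Å for C3-N7 was 0.34 Å too short.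

How far has each bond come? In bond orders, C3-N7 stands at 73% of its change in bond order, and C5-H6 stands at 33% of its change in bond order. At the transition state, C5-H6 is less advanced than C3-N7.

The answer: a barrier of 49.0 kcal/mol above the reactant at B3LYP-D3/TZVP; C3-N7 further along than C5-H6 at the transition state.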